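In `[CH:7]#[N+:9][NH-:5].CC(=O)[C:1](C)=[CH2:2]>>CC(=O)[C@@:1]1(C)[NH:5][N:9]=[CH:7][CH2:2]1`, two bonds have to be made, C7-C2 and N5-C1, each joining an atom of one reactant to an atom of the other. As drawn, from left to right, this step is a 1,3-dipolar cycloaddition of a nitrile imine to an alkene.

The nitrile imine `[CH:7]#[N+:9][NH-:5]` is a chain of three heavy atoms. C7 carries one hydrogen and is drawn with a triple bond to N9. N9 bears the formal positive charge and is joined by a single bond to N5, which carries one hydrogen and the formal negative charge. Neither end of this chain bears any group beyond its hydrogen. The alkene `CC(=O)[C:1](C)=[CH2:2]` has its double bond between C1 and C2. C2 is a methylene end, with two hydrogens and no other group. C1 carries a methyl group and an acetyl group, and the carbonyl carbon of that acetyl group is bonded directly to C1.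

No bond is broken outright in this step. C7-N9, drawn as a triple bond in the nitrile imine, drops to a double bond, and C2-C1 drops to a single bond. N9-N5 is drawn as a single bond on both sides of the arrow. The new bonds pair the ends of the two reactants: the carbon end of the nitrile imine goes to the methylene carbon C2, and its nitrogen end goes to C1, the alkene carbon with the methyl and acetyl groups. At the transition state, where the acetyl carbonyl group is s-cis to the reacting C2-C1 double bond, the reacting atoms C7, N9, N5, C1 and C2 form a ring of five atoms.

The product `CC(=O)[C@@:1]1(C)[NH:5][N:9]=[CH:7][CH2:2]1` is neutral, with the formal charges on N9 and N5 gone. Its ring holds five atoms, in the order C1, N5, N9, C7, C2. N5 keeps its hydrogen and is now bonded to C1. C7 keeps its hydrogen and is bonded to C2, which keeps its two hydrogens. The methyl and acetyl groups remain on C1, which now has four different neighbours and is drawn as a single configuration.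

How far a bond has come means the share that it has made of its change in Wiberg bond order between the path's two ends; energies are electronic, at B3LYP-D3(BJ)/def2-SVP, in the gas phase, counted from the complex of the two partners. The barrier comes to 6.1 kcal/mol, the reaction energy to -53.2 kcal/mol. The saddle point in numbers: C7-C2 2.23 Å (bond order 0.29) and N5-C1 2.60 Å (bond order 0.14). At the saddle point the two forming bonds have come 22% of their way on the mean; its class, 273 steps computed alike, has a median of 23%, with eight of ten from 19% to 26%: this step lies inside that span. Up to a reaction energy of -56.0 kcal/mol, their median, these steps make up the more downhill half, with saddle points at a median of 22%; the other half at 25%: in this class the bonds have come less far at the saddle points of the more downhill steps; this step is of the less downhill half. Its class beside two others computed alike, in the order of their median reaction energies; each gives that median and the median of how far the bonds have come at the saddle points: this step's own class, 273 steps: -56.0 kcal/mol, 23%; 415 steps of the kind a 1,3-dipolar cycloaddition of a nitrone to an alkene: -20.9 kcal/mol, 39%; 45 steps of the kind a loss of dihydrogen from a cyclohexa-1,4-diene to an arene: -3.4 kcal/mol, 47%.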